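On seeing the structures, the forecaster reasoned that this step pushes a carbon-carbon double bond into a strong single bond. The two reactants are `C/[CH:2]=[CH:3]\N` and `C#[C:5][C:4](C)=O`, and the product is `C#[C:5][C@@H:2](C)[C@@H:3](N)[C:4](C)=O`. As drawn, C4-C3 forms, C5-C2 forms and C4-C5 breaks. C3-C2 drops to a single bond. At the saddle point the reacting atoms make a ring of four atoms.

The forecaster argued that a four-centre arrangement of this kind would give poor orbital overlap. It reasoned that the amino group would make C2 the nucleophilic carbon, while the acyl carbon C4 was thought to be the electrophilic one. The forecaster judged the pairing to be mismatched, so it expected the amino group to give the step scant help. Some relief was expected from an alkynyl group that could shift with acetylide-like character. The forecaster thought that the acyl fragment could take on acylium-like character, and that the sp carbon C5 would bridge fairly well. On balance the forecaster expected a barrier above that of ordinary cycloadditions.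

For the geometry, the forecaster reasoned that the old single bond would have to be broken to a good extent before the new bonds could repay the cost. It therefore expected C4-C5 to be clearly stretched at the saddle point. The bond from C4 to C3 should, in the forecaster's view, be fairly advanced. With one bond largely made, one heavily stretched and one new bond thought to be long, the forecaster pictured a central transition state.

The RGD1 data set gives the saddle point and the energies: electronic energies at B3LYP-D3/TZVP in the gas phase, each side as the set optimised it, each molecule on its own. Ours, on the set's geometries, are the bond orders (Wiberg, IAO basis) and the IAO charges, at B3LYP-D3(BJ)/def2-SVP. The set assigned the saddle point to this reaction with a trained classifier, and it reports no path followed from it at a DFT level.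

The place to look to begin with is the acyl carbon and its new neighbour. The optimised saddle point has a C4-C3 distance of 1.77 Å at the transition state. On that contact, the forecast of 1.75 Å for C4-C3 was 0.02 Å too short, which counts as a hit. Next comes the bond that the acyl carbon gives up, and here the geometry shows a C4-C5 distance of 1.66 Å. The forecast of 2.00 Å for C4-C5 was 0.34 Å too long. The remaining contact of the ring, from the alkynyl carbon to C2, is set against the other new bond: C5-C2 at the transition state, 1.99 Å, is longer than C4-C3, 1.77 Å.

The bond orders describe the same picture in another currency. Between the two new bonds, the bond order of C4-C3 at the transition state, 0.63, is larger than that of C5-C2, 0.37. The old single bond keeps a C4-C5 bond order of 0.70 at the transition state, and the former double bond has a C3-C2 bond order of 1.15. Expressed as shares of each bond's change, C4-C3 stands at 66% of its change in bond order, and C5-C2 stands at 36% of its change in bond order. For the breaking bond, C4-C5 stands at 33% of its change in bond order. Over the set, on average the three forming and breaking bonds stand at 45% of their change in bond order. As to where the saddle point stands between the two sides, the blind forecast that the transition state would be central holds: this is a central transition state.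

Now the energies. The product side comes out with a reaction energy of -20.7 kcal/mol. For the way back the calculation gives a reverse barrier of 84.1 kcal/mol above the product. In the forward direction the saddle point means a barrier of 63.3 kcal/mol above the separate reactants. Regarding this height, the blind forecast of 75.0 kcal/mol for the barrier was 11.7 kcal/mol too high.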